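In `C[C:7](=[CH:6]\N)/[C:3](N)=[CH:5]\O>>C[C:7]1=[C:3](N)[CH:5](O)[CH:6]1N`, an amino group sits on C6, a hydroxyl group on C5, a second amino group on C3 and a methyl group on C7. The steps of one class all share one pattern of changing bonds between the same elements; in this step a carbon-carbon bond forms, a carbon-carbon single bond becomes a double bond and two carbon-carbon double bonds become single bonds; the members are steps that start from one molecule, taken from a public data set and computed anew. Of a structure only the changing bonds, and which of them have an atom in common, decide on membership; 10 non-hydrogen atoms is the largest member's size. The reactant is an open-chain diene: a double bond joins C6 to C7, a single bond joins C7 to C3, and a double bond joins C3 to C5. C5 and C6 stand at the two ends of this chain of four carbon atoms, and each carries one hydrogen. These two end carbons are the atoms that meet: C5-C6 forms, a new carbon-carbon single bond between the carbon bearing the hydroxyl group and the carbon bearing the amino group. C3-C5 drops to a single bond, C7-C6 drops to a single bond, and C3-C7 rises to a double bond. At the saddle point the reacting atoms form a ring of four atoms. The product, `C[C:7]1=[C:3](N)[CH:5](O)[CH:6]1N`, is a four-membered carbon ring; C5 and C6 are its two saturated ring carbons, and its one double bond links the amino-bearing C3 to the methyl-bearing C7. Electronic energies in the gas phase, barriers from the minimum at the reactant end of the path; both levels on geometries from B3LYP-D3(BJ)/def2-SVP. The barrier of this step: 36.0 kcal/mol at B3LYP/def2-SVP; 35.8 kcal/mol at B3LYP-D3(BJ)/def2-SVP; the move, -0.2 kcal/mol. Among the 388 steps of its class computed alike the median move is -0.5 kcal/mol; between -1.2 kcal/mol and +0.1 kcal/mol lie eight of ten: this step lies inside that span. The class's median move is small, -0.5 kcal/mol, so it is the allowance that counts; for a next step of this class computed alike, add the class's median to its barrier at B3LYP/def2-SVP and allow 0.7 kcal/mol either way for the barrier at B3LYP-D3(BJ)/def2-SVP: in the class itself that held for eight of ten or more of the steps. With nothing added this step's barriers at B3LYP/def2-SVP and at B3LYP-D3(BJ)/def2-SVP lie 0.2 kcal/mol apart; with the median added the sum reads 35.5 kcal/mol and misses by 0.3 kcal/mol: within the allowance; here the barrier at B3LYP/def2-SVP taken as it is lies nearer than the sum. This step is one of the 388 steps counted.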